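Begin with me at the reactant end of the path, before any bond has started to change. Here is the whole step, with its reacting atoms labelled: `CCOC(=O)C(C)(C)[c:3]1[n:4][s:8][c:9](=O)[o:7]1>>CCOC(=O)C(C)(C)[C:3]#[N+:4][S-:8].O=[C:9]=[O:7]`. The step drawn here, read from left to right, is a loss of carbon dioxide from a 1,3,4-oxathiazol-2-one to a nitrile sulfide.

What do you have in front of you at this end? One molecule, `CCOC(=O)C(C)(C)[c:3]1[n:4][s:8][c:9](=O)[o:7]1`. Walk round its ring and you meet five atoms: C3, N4, S8, C9 and O7, and from O7 you are back at C3. Written out with localised bonds, C3 is doubly bonded to N4, while N4 is singly bonded to S8, S8 to C9, C9 to O7 and O7 to C3. C9 also carries a carbonyl oxygen outside the ring.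

What sits on these atoms? C3 bears the one substituent of the ring: a quaternary carbon that holds two methyl groups and an ethyl ester group. That carbon has no hydrogen on it, and the carbonyl carbon of the ester stands two bonds away from C3. N4, S8 and O7 carry no substituent at all.

Now look across the arrow. You find two molecules, `CCOC(=O)C(C)(C)[C:3]#[N+:4][S-:8]` and `O=[C:9]=[O:7]`. Which bonds break? Two of them: C3-O7 and S8-C9. Both are bonds of the ring, and with both gone the ring falls into two fragments. One fragment holds C3, N4 and S8 and keeps the substituent. The other holds C9, O7 and the carbonyl oxygen, and it leaves as carbon dioxide.

Does a bond form between two atoms that were unbonded at the start? No: every bond drawn in the products joins atoms that are already neighbours in the reactant. C9-O7 rises to a double bond, and C9 now stands between two doubly bonded oxygens. In the nitrile sulfide, C3 and N4 are joined by a triple bond, N4 carries a formal plus charge, and S8 is a terminal atom with a formal minus charge. The quaternary carbon with its methyl and ester groups is drawn alike on both sides of the arrow.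

Where between these two ends does the saddle point lie, and how far have the two breaking bonds come there?

Energies are electronic, at B3LYP-D3(BJ)/def2-SVP in the gas phase, counted from the minimum at the reactant end of the path; how far a bond has come means the share made of its change in Wiberg bond order between the path's two ends. The barrier comes to 32.6 kcal/mol, the reaction energy to +10.3 kcal/mol. At the saddle point C3-O7 measures 2.06 Å (bond order 0.25) and S8-C9 measures 2.18 Å (bond order 0.54). 62%: so far, on the mean, the two breaking bonds have come at the saddle point; over 237 steps of the class, computed alike, the median is 62%, and the middle eight tenths run from 61% to 63%: this step lies at that median. Halved at the median of their reaction energies, +8.3 kcal/mol, these steps show a median of 62% at the saddle points of the less uphill half and of 62% in the other half: within a point of each other: in this class the two halves do not part; this step is of the more uphill half. Three classes computed alike, in the order of their median reaction energies, each with that median and with the median of how far the bonds have come at its saddle points: a 1,5-electrocyclisation of an N-vinyl nitrile imine, 108 steps: -39.9 kcal/mol, 26%; a 1,3-dipolar cycloaddition of a sulfine (a thiocarbonyl oxide) to an alkene, 511 steps: -32.1 kcal/mol, 37%; this step's class, 237 steps: +8.3 kcal/mol, 62%. Over the steps of this step's class the bond in C3-O7's place is the further along at the saddle point in 100 of every 100, the one in S8-C9's place in 0; in 0 the two are level or no call can be made; in this step C3-O7 is the further along. Within one point of the median of this step's class: there lie eight of ten or more of its steps, and so much a next step of the class has to allow for. At the more reliable ωB97M-V/def2-TZVP the median reaction energy for this step's class would be about +17 kcal/mol in place of +8.3 kcal/mol. At ωB97M-V/def2-TZVP the median reaction energy for the 1,5-electrocyclisation of an N-vinyl nitrile imine would be about -51 kcal/mol in place of -39.9 kcal/mol. At ωB97M-V/def2-TZVP the median reaction energy for the 1,3-dipolar cycloaddition of a sulfine to an alkene would be about -28 kcal/mol in place of -32.1 kcal/mol.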